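`C[C:2]([C:5](O)=[CH2:1])=[C:6](N)N`

Four carbons carry all the bond changes in this step, and at the saddle point the reacting atoms C1, C5, C6 and C2 form a ring of four atoms. The starting material is `C[C:2]([C:5](O)=[CH2:1])=[C:6](N)N`. C2 bears a methyl group and is joined to C5 and to C6. C5 carries the hydroxyl group and the terminal methylene C1. C6 carries two amino groups. The product is `C[C@:2]12[CH2:1][C:5]1(O)[C:6]2(N)N`, a bicyclic skeleton of two fused rings that share the bond between C2 and C5.

Reading one structure against the other gives the list of changes. C6-C5 forms, and this new bond joins the carbon with the amino groups to the carbon with the hydroxyl group. C2-C1 forms as well, tying the methylene end to the methyl-bearing carbon. C6-C2 drops to a single bond. C5-C1 drops to a single bond too. Two double bonds of an open chain are traded for two new single bonds, and no atom leaves or arrives.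

For somebody who wants to make such a compound, the questions are plain ones. How high is the climb to the saddle point? And how much does the answer move when the same structures are handed to another method?

A word on conventions comes before any energy: what follows is electronic energy at B3LYP-D3(BJ)/def2-SVP in the gas phase wherever nothing else is named, with each barrier counted from the minimum at the reactant end of the path. For the climb itself the calculation gives a barrier of 83.2 kcal/mol in electronic energy above the minimum at the reactant end of the path at B3LYP-D3(BJ)/def2-SVP in the gas phase. The product end of the path comes out with a reaction energy of 42.9 kcal/mol in electronic energy between the minima at the two ends of the path at B3LYP-D3(BJ)/def2-SVP in the gas phase.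

The nearest relative of that method is the same functional with its dispersion term left off. There the calculation gives a barrier of 83.0 kcal/mol in electronic energy above the minimum at the reactant end of the path at B3LYP/def2-SVP//B3LYP-D3(BJ)/def2-SVP in the gas phase. Put as a difference, at B3LYP-D3(BJ)/def2-SVP, in electronic energy, the D3(BJ) dispersion term moves the barrier, counted from the minimum at the reactant end of the path, by 0.2 kcal/mol, which counts as about the same.

Next come the two other functionals, each with the other basis set. With the next functional the calculation gives a barrier of 81.5 kcal/mol in electronic energy above the minimum at the reactant end of the path at M06-2X/def2-TZVP//B3LYP-D3(BJ)/def2-SVP in the gas phase, and for the product end a reaction energy of 34.8 kcal/mol in electronic energy between the minima at the two ends of the path at M06-2X/def2-TZVP//B3LYP-D3(BJ)/def2-SVP in the gas phase. According to the calculation, going from B3LYP-D3(BJ)/def2-SVP to M06-2X/def2-TZVP//B3LYP-D3(BJ)/def2-SVP, in electronic energy in the gas phase, lowers the barrier, counted from the minimum at the reactant end of the path, by 1.7 kcal/mol.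

The remaining functional yields a barrier of 81.9 kcal/mol in electronic energy above the minimum at the reactant end of the path at ωB97M-V/def2-TZVP//B3LYP-D3(BJ)/def2-SVP in the gas phase. Its value for the product end is a reaction energy of 36.7 kcal/mol in electronic energy between the minima at the two ends of the path at ωB97M-V/def2-TZVP//B3LYP-D3(BJ)/def2-SVP in the gas phase. In the calculation, going from B3LYP-D3(BJ)/def2-SVP to ωB97M-V/def2-TZVP//B3LYP-D3(BJ)/def2-SVP, in electronic energy in the gas phase, lowers the barrier, counted from the minimum at the reactant end of the path, by 1.3 kcal/mol.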